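On the left of `CC(=O)C[S:7]C.CO[CH2:8][Br:1]>>CO[CH2:8][S@@+:7](C)CC(C)=O.[Br-:1]`, the sulfur S7 carries a methyl group and a methylene group, and that methylene is joined to a ketone carbonyl. In the other reactant, C8 is a methylene carbon that holds two hydrogens, the bromine Br1 and an ether oxygen, and that oxygen bears a methyl group. On the right, S7 holds three carbons and a positive formal charge, and Br1 stands alone as bromide with a negative charge. The step drawn here, read from left to right, is a bimolecular alkylation of a sulfide by an alkyl halide to a sulfonium salt. The S7-C8 bond forms and the C8-Br1 bond breaks. Both reactants are uncharged as drawn, so the step makes a cation and an anion from a neutral pair.

What should a chemist make of those neighbours before any calculation? From the structures one would expect the ether oxygen on C8 to make this carbon an unusually good target. The forecaster reasoned that the oxygen should push lone-pair density toward C8 as the bromine pulls away. The forecaster pictured a cation-like transition state that should be low in energy. The polar medium should help the charges separate as well. The sulfur was expected to be a reasonably strong nucleophile, and the ketone nearby was expected to blunt it somewhat. The forecaster judged that neither reacting atom should be hard to reach. It concluded that the barrier should sit under that of an ordinary primary alkyl bromide, because the oxygen should help more than the ketone should hurt.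

The forecaster reasoned that separating charge should cost energy, but that the medium should strongly favour both ions. It judged that the ether oxygen should give the sulfonium only weak help. It concluded that the products should lie below the separated reactants.

Now for the calculation. What follows is electronic energy at ωB97M-V/def2-TZVP on geometries from B3LYP-D3(BJ)/ma-def2-SVP (with p functions on hydrogen) in a conductor-like polarizable continuum model of acetonitrile wherever nothing else is named, with each barrier counted from the separated molecules; the geometries were optimised in that medium too. The climb from the two reactants comes out as a 9.1 kcal/mol barrier in electronic energy above the separated molecules at ωB97M-V/def2-TZVP//B3LYP-D3(BJ)/ma-def2-SVP (with p functions on hydrogen) in a conductor-like polarizable continuum model of acetonitrile. The blind forecast of 9.5 kcal/mol for the barrier in electronic energy above the separated molecules at ωB97M-V/def2-TZVP//B3LYP-D3(BJ)/ma-def2-SVP (with p functions on hydrogen) in a conductor-like polarizable continuum model of acetonitrile came out 0.4 kcal/mol too high, which counts as a hit.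

The same saddle point has a second starting point. Counted that way, the calculation has a 12.4 kcal/mol barrier in electronic energy above the complex of the two partners at ωB97M-V/def2-TZVP//B3LYP-D3(BJ)/ma-def2-SVP (with p functions on hydrogen) in a conductor-like polarizable continuum model of acetonitrile. The level used for the geometries shows a gap between the two zeros as well. Counted from the complex of the two partners the barrier in electronic energy at B3LYP-D3(BJ)/ma-def2-SVP (with p functions on hydrogen) in a conductor-like polarizable continuum model of acetonitrile is 4.4 kcal/mol higher than counted from the separated molecules. One caution: in a basis of this size each partner borrows the other's basis functions once the two are close, which lowers the complex and the transition state by a few kcal/mol against the separated molecules (basis-set superposition).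

Next come other levels on the same geometries, with nothing moved. The barrier in electronic energy above the separated molecules in a conductor-like polarizable continuum model of acetonitrile, always with the saddle point and the minima on both sides as optimised at B3LYP-D3(BJ)/ma-def2-SVP (with p functions on hydrogen), comes to 4.3 kcal/mol at B3LYP-D3(BJ)/ma-def2-SVP (with p functions on hydrogen), 9.5 kcal/mol at M06-2X/def2-TZVP, 8.8 kcal/mol at ωB97X-D/def2-TZVP and 9.1 kcal/mol at ωB97M-V/def2-TZVP.

The last question is where the step leads. The step has a reaction energy of -0.6 kcal/mol in electronic energy between the separate, relaxed molecules of the two sides at ωB97M-V/def2-TZVP//B3LYP-D3(BJ)/ma-def2-SVP (with p functions on hydrogen) in a conductor-like polarizable continuum model of acetonitrile. The blind forecast of -8.0 kcal/mol for the reaction energy in electronic energy between the separate, relaxed molecules of the two sides at ωB97M-V/def2-TZVP//B3LYP-D3(BJ)/ma-def2-SVP (with p functions on hydrogen) in a conductor-like polarizable continuum model of acetonitrile came out 7.4 kcal/mol too low. The path itself has a reaction energy of -2.7 kcal/mol in electronic energy between the minima at the two ends of the path at ωB97M-V/def2-TZVP//B3LYP-D3(BJ)/ma-def2-SVP (with p functions on hydrogen) in a conductor-like polarizable continuum model of acetonitrile. The geometry's own level has a reaction energy of -2.1 kcal/mol in electronic energy between the minima at the two ends of the path at B3LYP-D3(BJ)/ma-def2-SVP (with p functions on hydrogen) in a conductor-like polarizable continuum model of acetonitrile.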